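Look at the drawing before anything else: `CC[N+:1](=[CH2:2])[O-:4].Clc1cccc([C:6]#[CH:7])c1>>CC[N:1]1[CH2:2][C:6](c2cccc(Cl)c2)=[CH:7][O:4]1`. What sits on the reacting atoms? On the left, N1 carries an ethyl group and a formal positive charge, O4 carries the negative charge, and a double bond runs from N1 to C2, a bare methylene end. In the alkyne, C6 carries the aryl ring with its chlorine, while C7 carries only a hydrogen. What has to change? You can read that off both sides. C2-C6 forms, and O4-C7 forms. C2-N1 drops to a single bond. C6-C7 is drawn triple on the left and double on the right. On the right you count a ring of five atoms: N1, C2, C6, C7 and O4.

The step drawn here, read from left to right, is a 1,3-dipolar cycloaddition of a nitrone to an alkyne.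

Where do the geometries come from? The saddle point and the minima on both sides were optimised at B3LYP-D3(BJ)/def2-SVP, and at the saddle point the reacting atoms form a ring of five atoms. Every other level in this case is a single point on those geometries. So here are your open questions. How high is the barrier at each level, and how far apart do the numbers lie?

One convention for all that comes: unless something else is named, an energy here is an electronic energy at B3LYP-D3(BJ)/def2-SVP in the gas phase, and a barrier is counted from the separated molecules. Start at the geometry's own level, where the calculation arrives at an 8.8 kcal/mol barrier in electronic energy above the separated molecules at B3LYP-D3(BJ)/def2-SVP in the gas phase. For the step as a whole, you have a reaction energy of -50.6 kcal/mol in electronic energy between the separate, relaxed molecules of the two sides at B3LYP-D3(BJ)/def2-SVP in the gas phase.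

Now change the basis set: what does B3LYP-D3(BJ)/6-31G(d) make of this saddle point? The single points give an 8.1 kcal/mol barrier in electronic energy above the separated molecules at B3LYP-D3(BJ)/6-31G(d)//B3LYP-D3(BJ)/def2-SVP in the gas phase. Across the whole step, they give a reaction energy of -52.3 kcal/mol in electronic energy between the separate, relaxed molecules of the two sides at B3LYP-D3(BJ)/6-31G(d)//B3LYP-D3(BJ)/def2-SVP in the gas phase. Set that beside your starting level. Going from B3LYP-D3(BJ)/def2-SVP to B3LYP-D3(BJ)/6-31G(d)//B3LYP-D3(BJ)/def2-SVP, in electronic energy in the gas phase, moves the barrier, counted from the separated molecules, by 0.7 kcal/mol, which counts as about the same.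

And the third level, B3LYP-D3(BJ)/def2-TZVP? Here the computed figure is a 13.4 kcal/mol barrier in electronic energy above the separated molecules at B3LYP-D3(BJ)/def2-TZVP//B3LYP-D3(BJ)/def2-SVP in the gas phase. The two sides of the step stand at a reaction energy of -43.0 kcal/mol in electronic energy between the separate, relaxed molecules of the two sides at B3LYP-D3(BJ)/def2-TZVP//B3LYP-D3(BJ)/def2-SVP in the gas phase. One comparison remains, again against the level of the geometries. Going from B3LYP-D3(BJ)/def2-SVP to B3LYP-D3(BJ)/def2-TZVP//B3LYP-D3(BJ)/def2-SVP, in electronic energy in the gas phase, raises the barrier, counted from the separated molecules, by 4.6 kcal/mol.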